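The question is what barrier the step `[CH2:2]=[N+:9]=[N-:1].C/[N:5]=[CH:8]/CC(F)(F)F>>C[N:5]1[N:1]=[N:9][CH2:2][C@@H:8]1CC(F)(F)F` has, where that barrier stands among the steps of its class, and what to allow for on a next step of the class. On the diazo compound, diazomethane, the terminal carbon C2 bears two hydrogens and no other group; it is doubly bonded to the central nitrogen N9, which carries the formal positive charge, and N9 is doubly bonded to the terminal nitrogen N1, which carries the formal negative charge. On the imine, the nitrogen N5 bears a methyl group, and the carbon C8 bears one hydrogen and a methylene group; that methylene group carries a trifluoromethyl group. As drawn, from left to right, this step is a 1,3-dipolar cycloaddition of a diazo compound to an imine. Two bonds form in this step, and each joins an end of the diazo compound to an end of the imine double bond. C2-C8 forms between the two carbons, and N1-N5 forms between the two nitrogens. C2-N9 drops to a single bond, and C8-N5 drops to a single bond. N9-N1 is drawn as a double bond on both sides of the arrow. At the saddle point the reacting atoms C2, N9, N1, N5 and C8 form a ring of five atoms. The product holds a new five-membered ring and no formal charges; in it N5 bears the methyl group, and C8, now a stereocentre, bears the hydrogen and the side chain. Gas phase, electronic energies, barriers from the separated molecules; the geometries come from B3LYP-D3(BJ)/def2-SVP. This step's barrier reads 16.5 kcal/mol at B3LYP-D3(BJ)/def2-SVP and 19.0 kcal/mol at B3LYP-D3(BJ)/def2-TZVP, a move by +2.5 kcal/mol. Eight of ten of the 46 steps of its class computed alike show a move between +2.3 kcal/mol and +4.9 kcal/mol, with a median of +3.2 kcal/mol: this step lies inside that span. What to allow for on a next step of this class computed alike: 1.7 kcal/mol around the barrier at B3LYP-D3(BJ)/def2-SVP with the class's median added, as in eight of ten or more of these steps. This step's own sum, 19.7 kcal/mol, misses its barrier at B3LYP-D3(BJ)/def2-TZVP by 0.7 kcal/mol: within the allowance; with nothing added the two barriers lie 2.5 kcal/mol apart; this step is one of the 46 steps counted.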